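Trust nothing yet and stay at the reactant end of the path, with the two partners as drawn. One is `C#[N+][CH2-]`, the other `N#CCC1=CCCCC1`. Labelled on the reacting atoms, the step is written `[CH:5]#[N+:3][CH2-:8].N#CC[C:1]1=[CH:4]CCCC1>>N#CC[C@@:1]12CCCC[C@@H:4]1[CH2:8][N:3]=[CH:5]2`. The step drawn here, read from left to right, is a 1,3-dipolar cycloaddition of a nitrile ylide to an alkene.

Check the structures atom by atom. In the ring-free partner C5 is a terminal carbon bearing one hydrogen and triply bonded to N3. N3 carries the formal positive charge and is also bonded to C8, a methylene end with the formal negative charge. In the ring partner C1 and C4 are the two carbons of a ring double bond. C1 bears the side chain, a methylene carrying a cyano group, and C4 bears one hydrogen. That ring has six members. Two bonds form, C5-C1 and C8-C4. C1-C4 drops to a single bond. C5 keeps its link to N3, as a double bond in the product. The product as drawn adds a five-membered ring, fused to the six-membered one, with the nitrogen in it.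

Any height claimed for this path needs its terms stated. Here the level is B3LYP-D3(BJ)/def2-SVP in the gas phase, energies are told in electronic energy and a barrier is measured from the complex of the two partners, save where something else is named. Bond orders are Wiberg bond orders in the IAO basis.

Take C5 with C1 and C8 with C4: how far apart do they stand near the start of the stretch in which the bonds change, and what is the energy there? 4% into the stretch of the path in which the bonds change, the electronic energy at B3LYP-D3(BJ)/def2-SVP in the gas phase stands at 7.6 kcal/mol above the complex of the two partners; C5-C1 is 2.65 Å long (bond order 0.07), C8-C4 is 2.70 Å long (0.06).

Keep watching those four atoms. Where on the way does the transition state lie? The transition state comes at 33% of the stretch of the path in which the bonds change. How high is that transition state, and what does a second level of theory say? The climb comes out as a 13.7 kcal/mol barrier in electronic energy above the complex of the two partners at B3LYP-D3(BJ)/def2-SVP in the gas phase. Beside it stands a 15.8 kcal/mol barrier in electronic energy above the complex of the two partners at ωB97M-V/def2-TZVP//B3LYP-D3(BJ)/def2-SVP in the gas phase. And by bond order, how far have the two forming bonds come there? The two forming bonds have made 28% of their change in bond order at the transition state, on average: by that measure (under 40% early, over 60% late) it is early; where it lies on the way, in per cent of the stretch, is another measure.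

A sceptic still wants distances beyond the top of the climb. Take C5 with C1 and C8 with C4 once more: what do they show on the descent from the transition state? 48% into the stretch of the path in which the bonds change, the electronic energy at B3LYP-D3(BJ)/def2-SVP in the gas phase stands at 9.9 kcal/mol above the complex of the two partners; C5-C1 is 2.19 Å long (bond order 0.46), C8-C4 is 2.27 Å long (0.50). At 48% of that stretch the path is not yet at its end: the energy there lies 67.8 kcal/mol above the minimum at the product end of the path. The calculation gives a reaction energy of -57.9 kcal/mol in electronic energy between the minima at the two ends of the path at B3LYP-D3(BJ)/def2-SVP in the gas phase. On the same geometries the more reliable ωB97M-V/def2-TZVP gives this step a reaction energy of -65.2 kcal/mol.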